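`[CH2:3]1[CH2:5][CH2:6][CH2:2][O:8][C@H:7]1[n:1]1c2c(ccc(-c3c(noc3C)C)c2)c(Nc2cc(OC)c(cc2)F)[n:4]1`

A: The part that moves is the ring C7-C3-C5-C6-C2-O8, which hangs from N1 of an indazole in this drawing: `[CH2:3]1[CH2:5][CH2:6][CH2:2][O:8][C@H:7]1[n:1]1c2c(ccc(-c3c(noc3C)C)c2)c(Nc2cc(OC)c(cc2)F)[n:4]1`

B: C7 carries O8, C3 and N1. N4 sits beside N1, and the carbon next to N4 bears an anilino nitrogen whose benzene ring holds methoxy and fluoro groups. A dimethylisoxazole hangs on the benzene half of the indazole.

A: The motion is a tetrahydropyran ring moving out of its chair.

B: How does N1 stand on that ring?

A: N1 on C7 is axial in the starting chair.

B: Where do the numbers come from?

A: The source of energies and coordinates is OrbMol v2, a neural network potential.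

B: The forecaster, shown only the drawing and the motion, began from cyclohexane and reasoned that the shorter bonds to O8 and the missing hydrogen on that oxygen would alter the energy surface only slightly. At C7 it saw two opposing features: donation from a lone pair of O8 into the antibonding orbital of C7-N1, which it mistakenly took to be weakened as the lone pair of N1 belonged to the aromatic system (that weakens donation from N1, not from O8), and the bicyclic group pressing against axial hydrogens across the ring. It allowed that the flat heteroaromatic could turn its edge toward the ring and ease this contact, while the ring hydrogen next to N1 stayed a nuisance. Leaving the chair, it reasoned, would relieve the crowding and bring down both the barrier and the end energy. Twisting about C7-O8 would cost some orbital overlap, which pushed back only in part. N4 and the remote isoxazole, fluoro and methoxy groups it treated as spectators. It therefore predicted a barrier slightly below that of the parent ring and an end form lying a moderate step above the start.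

A: What did the calculation give?

B: Gas-phase electronic energy is meant, counted from the starting form, unless said otherwise. The path passes through a saddle point 9.7 kcal/mol above the start in electronic energy. The barrier rests on one initial conformer. The thermal correction yields a barrier of 9.7 kcal/mol in free energy at 298 K, Grimme's treatment of low modes.

A: How does the ring change shape?

B: The two minima are a chair and a twist-boat. In the chair the total pucker of the ring is 0.55 Å, at the top of the barrier 0.59 Å, in the twist-boat 0.77 Å. N1-C7 turns as well on the way.

A: What stands behind that source?

B: The potential imitates ωB97M-V with def2-TZVPD.

A: Where does the step end in energy?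

B: Counted from the start, the final form is 5.7 kcal/mol higher in electronic energy. The free energy of the step at 298 K comes to 5.6 kcal/mol. The twist-boat then faces 4.0 kcal/mol in electronic energy for the reverse step. A chair with an axial group need not be the lower of the ring's two chairs. The step ends before the other chair, which was not computed.

A: How did the forecaster do?

B: On the barrier in electronic energy the forecaster offered 9.5 kcal/mol, which is 0.2 kcal/mol too low. On end minus start in electronic energy the forecaster said 4.5 kcal/mol, which is 1.2 kcal/mol too low.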